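Which way round does `C=CC` add across the two ends of `Fc1ccccc1C#[N+][S-]`?

Start with the atoms. In `Fc1ccccc1[C:8]#[N+:6][S-:7]`, C8, N6 and S7 stand in a row, C8 carries the fluorophenyl ring, N6 has the formal plus charge and S7 the formal minus. In `C[CH:5]=[CH2:4]`, C5 is the substituted carbon, with the methyl group on it, and C4 is the methylene end. Each alkene carbon has to bond to one end of that row, and there are two ways to pair them.

The substituted carbon at sulfur path is `Fc1ccccc1[C:8]#[N+:6][S-:7].C[CH:5]=[CH2:4]>>C[C@H:5]1[S:7][N:6]=[C:8](c2ccccc2F)[CH2:4]1`. Here C8-C4 forms and S7-C5 forms. Reading round the ring of `C[C@@H:5]1[CH2:4][C:8](c2ccccc2F)=[N:6][S:7]1` gives S7, C5, C4, C8, N6.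

The substituted carbon at carbon path is `Fc1ccccc1[C:8]#[N+:6][S-:7].C[CH:5]=[CH2:4]>>C[C@H:5]1[C:8](c2ccccc2F)=[N:6][S:7][CH2:4]1`. Here C8-C5 forms and S7-C4 forms. The ring of `C[C@@H:5]1[CH2:4][S:7][N:6]=[C:8]1c1ccccc1F` reads S7, C4, C5, C8, N6.

Common to both: C4-C5 drops to a single bond, and C8-N6 goes from triple to double as drawn. Each product is a ring of five atoms. The difference is the neighbour of the methyl-bearing carbon: sulfur in one product, the aryl-bearing carbon in the other.

Open questions for these notes. Where on the path does each saddle point sit? How high is each barrier? Can the calculation separate the two pairings? Where do the two saddle points differ?

Convention for anything on bond change: by bond order is meant the Wiberg bond order in the IAO basis, by charge the IAO charge, at B3LYP-D3(BJ)/def2-SVP.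

Position on the path comes next, and the transition state is early in both paths. Comparing the two saddle points, the two paths are about the same in the mean share of their change in bond order that the two forming bonds have made and the charge on C8, all at the transition state.

Now the heights, with one convention to keep in mind: what follows is electronic energy at ωB97M-V/def2-TZVP on geometries from B3LYP-D3(BJ)/def2-SVP in the gas phase wherever nothing else is named, with each barrier counted from the separated molecules.

Placed beside each other, the barrier in electronic energy above the separated molecules at ωB97M-V/def2-TZVP//B3LYP-D3(BJ)/def2-SVP in the gas phase on the substituted carbon at carbon path, 10.5 kcal/mol, and that on the substituted carbon at sulfur path, 9.6 kcal/mol, are about the same. Written as a gap, the barrier in electronic energy above the separated molecules at ωB97M-V/def2-TZVP//B3LYP-D3(BJ)/def2-SVP in the gas phase of the substituted carbon at sulfur path and that of the substituted carbon at carbon path lie 0.9 kcal/mol apart, which counts as about the same.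

Which pairing does the calculation name? The substituted carbon at sulfur path and the substituted carbon at carbon path lie too close to name a winner.

And the products, measured against the starting molecules? The reaction energy in electronic energy between the separate, relaxed molecules of the two sides at ωB97M-V/def2-TZVP//B3LYP-D3(BJ)/def2-SVP in the gas phase on the substituted carbon at carbon path, -52.3 kcal/mol, and that on the substituted carbon at sulfur path, -53.3 kcal/mol, are about the same.

Now to what differs at the saddle points, one question at a time. How even is the making of the two new bonds? The synchronicity at the transition state of the substituted carbon at sulfur path, 0.92, is smaller than that at the transition state of the substituted carbon at carbon path, 0.98.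

What about sulfur, the atom that takes a new partner in both pairings? The charge on S7 at the transition state of the substituted carbon at carbon path, 0.06 e, is more positive than that at the transition state of the substituted carbon at sulfur path, 0.03 e.

Then the alkene carbons, each of which ends up bonded to a different atom in the two products. One pair of charges is -0.32 e on C4 at the transition state of the substituted carbon at sulfur path beside -0.10 e on C5. The other pair is -0.28 e on C4 at the transition state of the substituted carbon at carbon path beside -0.15 e on C5.

A second pair of barriers to keep beside the pair above: the barrier in electronic energy above the separated molecules at B3LYP-D3(BJ)/def2-SVP in the gas phase on the substituted carbon at carbon path, 6.6 kcal/mol, is higher than that on the substituted carbon at sulfur path, 5.4 kcal/mol.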